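`CO[C:10]1=[CH:7][C@@H:6]2[C:8](=O)[O:9][C@H:4]1[C:3](C)=[C:2]2OC`

What changes between the two sides of this step, atom by atom?

Look at the groups around C4 and C6, the two labelled carbons where the bicyclic skeleton branches, in this drawing: `CO[C:10]1=[CH:7][C@@H:6]2[C:8](=O)[O:9][C@H:4]1[C:3](C)=[C:2]2OC>>CO[c:10]1[cH:7][cH:6][c:2](OC)[c:3](C)[cH:4]1.O=[C:8]=[O:9]`.

As drawn, from left to right, this step is a retro-Diels-Alder loss of carbon dioxide from the bicyclic adduct of a 2-pyrone and an alkyne.

On the left stands one molecule, `CO[C:10]1=[CH:7][C@@H:6]2[C:8](=O)[O:9][C@H:4]1[C:3](C)=[C:2]2OC`. C4 and C6 each carry one hydrogen, and three two-atom bridges join them: C7 with C10, C2 with C3, and C8 with O9. A methoxy group sits on C10 and a methyl group on C3, the two carbons next to C4 in the carbon bridges. Next to C6, a methoxy group sits on C2 and a hydrogen on C7. C8 carries a carbonyl oxygen, and O9 is the ester oxygen on C4.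

On the right stand two molecules. One is `CO[c:10]1[cH:7][cH:6][c:2](OC)[c:3](C)[cH:4]1`, a benzene ring with two methoxy groups and one methyl group. The other is `O=[C:8]=[O:9]`, carbon dioxide.

Two bonds break: C6-C8 and C4-O9. No bond forms between atoms that stood apart on the left. C8 and O9 end up in carbon dioxide, where the O9-C8 bond gains double-bond character. C7-C10 and C2-C3, drawn double on the left, become bonds of the benzene ring, and so do C6-C7, C6-C2, C10-C4 and C4-C3.

The level is B3LYP-D3(BJ)/def2-SVP in the gas phase, for geometries and harmonic frequencies too; in this class one molecule becomes two; each reaction energy is the difference between the separate, relaxed molecules of the two sides: what the product side has, less what the reactant side has; each species counts as an ideal gas at 1 atm, 298.15 K. This step's reaction energy is -45.8 kcal/mol in electronic energy and -58.7 kcal/mol in free energy: a correction of -12.9 kcal/mol. -11.4 kcal/mol is the entropy term by itself: splitting one molecule into two trades vibration for translation and rotation; the rest of the correction, -1.5 kcal/mol, is zero-point energy and thermal enthalpy. Leaving the class aside and counting all 8,144 computed steps in which one molecule becomes two, none larger than 24 non-hydrogen atoms, the median correction is -15.1 kcal/mol, four in five from -17.1 kcal/mol to -13.3 kcal/mol; so a step of no known class is estimated by its electronic reaction energy less 15.1 kcal/mol, with 2.0 kcal/mol as the margin. The margin is too narrow for some kinds of splitting, though, which take off about 18 kcal/mol. In this one class 367 steps are counted: median correction -13.5 kcal/mol, four fifths of them between -14.4 kcal/mol and -12.9 kcal/mol; this step lies at the upper end of that range. With the class known, take 13.5 kcal/mol off a further step's electronic reaction energy to get the one in free energy, with a margin of 0.9 kcal/mol, as far as that range reaches from the median; a margin here is on the correction alone, not on the reaction energy's own accuracy. On this step the coarser rule gives -60.9 kcal/mol against -58.7 kcal/mol computed: 2.2 kcal/mol apart, outside the coarser rule's margin of 2.0 kcal/mol. With the class known, -45.8 kcal/mol less 13.5 kcal/mol comes to -59.3 kcal/mol, which leaves 0.6 kcal/mol to the computed -58.7 kcal/mol, inside the class's margin of 0.9 kcal/mol; here the class's rule comes nearer.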